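The forecaster reasoned from the drawing `Clc1ccc([N:5]=[N+:7]=[N-:6])cc1.CCO[C:4](C)=[CH2:9]>>CCO[C@@:4]1(C)[N:5](c2ccc(Cl)cc2)[N:7]=[N:6][CH2:9]1` that the two molecules were mismatched and that this mismatch would polarize the process. As drawn, from left to right, this step is a 1,3-dipolar cycloaddition of an azide to an alkene. Partner A is `[N-:6]=[N+:7]=[N:5]c1ccc(Cl)cc1`, which bears N5, N6 and N7, and partner B is `[CH2:9]=[C:4](C)OCC`, which bears C4 and C9. The aryl group stands on N5, N7 is the central nitrogen and N6 is the terminal one. The ring of partner A bears a chlorine opposite the azide group. In partner B, C4 carries the ethoxy and methyl groups, and C9 is the methylene end. Two bonds form, N5-C4 and N6-C9, and a ring of five atoms closes in the drawn product: C4, N5, N7, N6 and C9. N5-N7 and C4-C9 each drop to a single bond.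

The forecaster reasoned that the lone pair on the ethoxy oxygen should push electron density onto C9 and make that carbon nucleophilic. It reasoned that the chlorine on the ring should help make N6 the electrophilic site of partner A. The forecaster concluded that the attack of C9 on N6 should be the main interaction, so that N6-C9 would be the tighter of the new bonds at the transition state. The forecaster reasoned that N5-C4 would stay much longer because two substituted centres with weaker orbital drive would have to join. The ethoxy group was expected to stabilize the positive character developing at C4, and that help should lower the barrier of the step. The forecaster argued that a strongly exothermic ring closure and two long bonds should place the transition state early.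

The calculation comes next, structure first and energy afterwards. The saddle point shows N6-C9 at 2.03 Å at the transition state. The forecast of 2.05 Å for N6-C9 came out 0.02 Å too long, which counts as a hit. The second new bond appears in the optimised structure with N5-C4 at 2.32 Å. The forecast of 2.55 Å for N5-C4 came out 0.23 Å too long. The product carries N5-C4 at 1.48 Å at the product end of the path and N6-C9 at 1.47 Å.

Bond orders describe the same saddle point in another way. Charges are IAO charges and bond orders are Wiberg bond orders in the IAO basis, at B3LYP-D3(BJ)/def2-SVP. The two new bonds carry a bond order of 0.21 for N5-C4 at the transition state and a bond order of 0.45 for N6-C9. The ring of reacting atoms also holds a bond order of 1.38 for N5-N7, a bond order of 1.42 for C4-C9 and a bond order of 2.00 for N6-N7. N5-C4 stands at 23% of its change in bond order, and N6-C9 stands at 44% of its change in bond order. On average the two forming bonds stand at 33% of their change in bond order. As for the look of the saddle point, the blind forecast that the transition state would be early holds: this is an early transition state. Charge passes between the partners: partner B has given up 0.24 e of charge at the transition state, and partner A has taken up 0.24 e of charge at the transition state.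

The energies are the remaining question. Unless the sentence names something else, read every energy as electronic energy at ωB97M-V/def2-TZVP on geometries from B3LYP-D3(BJ)/def2-SVP in the gas phase and every barrier as measured from the complex of the two partners. The frontier orbitals include the HOMO of partner B at -6.1 eV at B3LYP-D3(BJ)/def2-SVP and the LUMO of partner A at -1.3 eV at B3LYP-D3(BJ)/def2-SVP. The gap from the HOMO of partner B to the LUMO of partner A at B3LYP-D3(BJ)/def2-SVP, 4.7 eV, is smaller than the gap from the HOMO of partner A to the LUMO of partner B at B3LYP-D3(BJ)/def2-SVP, 7.3 eV. Reaching the saddle point costs each partner energy: the electronic distortion energy of partner A at B3LYP-D3(BJ)/def2-SVP in the gas phase, 25.7 kcal/mol, is larger than that of partner B, 9.5 kcal/mol. The 25.7 kcal/mol of electronic energy to distort partner A, the 9.5 kcal/mol of electronic energy to distort partner B and the electronic interaction energy of -22.8 kcal/mol between them add up to the barrier of 12.4 kcal/mol in electronic energy above the separated molecules at B3LYP-D3(BJ)/def2-SVP in the gas phase. The ring closure comes with a reaction energy of -25.7 kcal/mol at ωB97M-V/def2-TZVP//B3LYP-D3(BJ)/def2-SVP in the gas phase, in electronic energy, between the minima at the two ends of the path. For the climb itself the calculation gives a barrier of 23.3 kcal/mol at ωB97M-V/def2-TZVP//B3LYP-D3(BJ)/def2-SVP in the gas phase, in electronic energy, above the complex of the two partners. The blind forecast of 18.0 kcal/mol for the barrier in electronic energy above the complex of the two partners at ωB97M-V/def2-TZVP//B3LYP-D3(BJ)/def2-SVP in the gas phase came out 5.3 kcal/mol too low.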